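How high is the barrier when this alcohol hands two hydrogens to this aldehyde, and what does that one number mean?

Read the groups off the drawing: `COC(OC)[CH2:8][OH:6].CC(C)[CH:5]=[O:2]>>COC(OC)[CH:8]=[O:6].CC(C)[CH2:5][OH:2]`. C8 carries the hydroxyl group O6-H6 and the hydrogen H8, and its neighbouring carbon bears two methoxy groups. C5 is the carbonyl carbon of the aldehyde, doubly bonded to O2, and an isopropyl group sits on it. Across the arrow, H8-C5 and H6-O2 form, while H8-C8 and O6-H6 break. C8-O6 rises to a double bond and C5-O2 drops to a single bond.

The step drawn here, read from left to right, is an uncatalysed transfer of two hydrogens from an alcohol to a carbonyl group.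

Before any calculation, the forecaster reasoned that no metal, acid or base stood by to help. The hydride would have to leave a neutral carbon and arrive at a neutral carbonyl carbon, and that should be costly. It reasoned that O6 would ease this a little by lending electron density to C8. The forecaster reasoned that the two methoxy oxygens would pull electron density from the new carbonyl carbon at C8 and destabilize that aldehyde. It thought that the isopropyl group would stabilize the aldehyde at C5. The two alcohols were thought to be closer in stability than the aldehydes. The step should then run uphill.

Now to your second question. One saddle point can carry several numbers, all correct, so we first fix the convention. Barriers are counted from the separated molecules; unless something else is named they are given in electronic energy, in the gas phase, at ωB97M-V/def2-TZVP//B3LYP-D3(BJ)/def2-SVP. The calculation gives a barrier of 29.1 kcal/mol in electronic energy above the separated molecules at ωB97M-V/def2-TZVP//B3LYP-D3(BJ)/def2-SVP in the gas phase. The blind forecast of 38.0 kcal/mol for the barrier in electronic energy above the separated molecules at ωB97M-V/def2-TZVP//B3LYP-D3(BJ)/def2-SVP in the gas phase was 8.9 kcal/mol too high.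

That figure belongs to one level among several. On the geometries optimised at B3LYP-D3(BJ)/def2-SVP, the saddle point's and those of the minima on both sides, the barrier in electronic energy above the separated molecules in the gas phase comes to 20.6 kcal/mol at B3LYP-D3(BJ)/def2-SVP, 23.7 kcal/mol at B3LYP-D3(BJ)/6-31G(d), 28.1 kcal/mol at M06-2X/def2-TZVP, 18.6 kcal/mol at PBE0-D3(BJ)/def2-SVP and 29.1 kcal/mol at ωB97M-V/def2-TZVP. Now compare each level with the one that supplied the geometries. For the first comparison, in electronic energy in the gas phase, the change from B3LYP-D3(BJ)/def2-SVP to B3LYP-D3(BJ)/6-31G(d)//B3LYP-D3(BJ)/def2-SVP raises the barrier, counted from the separated molecules, by 3.1 kcal/mol. Next, in electronic energy in the gas phase, the change from B3LYP-D3(BJ)/def2-SVP to M06-2X/def2-TZVP//B3LYP-D3(BJ)/def2-SVP raises the barrier, counted from the separated molecules, by 7.5 kcal/mol. Last among the levels, in electronic energy in the gas phase, the change from B3LYP-D3(BJ)/def2-SVP to PBE0-D3(BJ)/def2-SVP//B3LYP-D3(BJ)/def2-SVP lowers the barrier, counted from the separated molecules, by 2.0 kcal/mol.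

The continuum models of two solvents come after that. Going from the gas phase to a conductor-like polarizable continuum model of acetonitrile at B3LYP-D3(BJ)/def2-SVP, in electronic energy, raises the barrier, counted from the separated molecules, by 2.8 kcal/mol. A second model of that solvent has its own figure: going from the gas phase to the SMD (solvation model based on density) continuum model of acetonitrile at B3LYP-D3(BJ)/def2-SVP, in electronic energy, raises the barrier, counted from the separated molecules, by 2.1 kcal/mol. The other solvent also gets two treatments. With the first of its models, going from the gas phase to a conductor-like polarizable continuum model of toluene at B3LYP-D3(BJ)/def2-SVP, in electronic energy, raises the barrier, counted from the separated molecules, by 1.5 kcal/mol. With the second, going from the gas phase to the SMD (solvation model based on density) continuum model of toluene at B3LYP-D3(BJ)/def2-SVP, in electronic energy, raises the barrier, counted from the separated molecules, by 1.3 kcal/mol.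

That leaves the question of where the step leads. The step shows a reaction energy of 3.3 kcal/mol in electronic energy between the minima at the two ends of the path at ωB97M-V/def2-TZVP//B3LYP-D3(BJ)/def2-SVP in the gas phase. The same path shows a reaction energy of 2.9 kcal/mol in electronic energy between the minima at the two ends of the path at B3LYP-D3(BJ)/def2-SVP in the gas phase. The molecules show a reaction energy of 5.6 kcal/mol in electronic energy between the separate, relaxed molecules of the two sides at ωB97M-V/def2-TZVP//B3LYP-D3(BJ)/def2-SVP in the gas phase. The blind forecast of 4.0 kcal/mol for the reaction energy in electronic energy between the separate, relaxed molecules of the two sides at ωB97M-V/def2-TZVP//B3LYP-D3(BJ)/def2-SVP in the gas phase was 1.6 kcal/mol too low, which counts as a hit.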